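A: The forecaster could see the drawn structures and the bonds that change, and it could see no number from the calculation. The step as drawn is `COC[C:5](=[CH2:3])[CH2:8][S@+:1](C)[CH2-:4]>>COC[C:5]([CH2:3][CH2:4][S:1]C)=[CH2:8]`.

B: What can be read off that drawing?

A: S1 carries a positive formal charge, and C4, a methylene carbon bonded to S1, carries a negative one. S1 also bears a methyl group and C8. C8 is joined to C5, and C5 bears the methoxymethyl group and a double bond to C3.

B: And the drawn product?

A: In the product C3-C4 is a new bond and C8-S1 is lost. C3-C5 drops to a single bond and C5-C8 rises to a double bond. The reacting atoms S1, C4, C3, C5 and C8 form a ring of five atoms at the transition state.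

A: The step drawn here, read from left to right, is a [2,3]-sigmatropic rearrangement of an allylic sulfonium or ammonium ylide.

B: What did the forecaster reason from that, with no number to lean on?

A: The forecaster judged C4 to be an unstabilised and strongly nucleophilic carbon. It argued that such a centre should keep the barrier down.

B: And the place of the transition state on the path?

A: The forecaster reasoned that the reactant was a high-energy zwitterion. It expected the neutral sulfide product to lie far beneath it. It concluded that the transition state should be early.

B: What would that mean for the two bonds?

A: The forecaster expected C3-C4 to be still long at the transition state. C8-S1 should be stretched only modestly from its normal length.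

B: Then the calculation. How high is the climb?

A: Energies are given in electronic energy with zero-point energy at B3LYP-D3(BJ)/def2-TZVP//B3LYP-D3(BJ)/def2-SVP in the gas phase, unless something else is named, and a barrier is counted from the reactant at its lowest located minimum. The calculation gives a 2.2 kcal/mol barrier in electronic energy with zero-point energy above the reactant at its lowest located minimum at B3LYP-D3(BJ)/def2-TZVP//B3LYP-D3(BJ)/def2-SVP in the gas phase. The blind forecast of 11.0 kcal/mol for the barrier in electronic energy with zero-point energy above the reactant at its lowest located minimum at B3LYP-D3(BJ)/def2-TZVP//B3LYP-D3(BJ)/def2-SVP in the gas phase was 8.8 kcal/mol too high.

B: And the two ends of the step?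

A: Between them stands a reaction energy of -47.5 kcal/mol in electronic energy with zero-point energy between the separate, relaxed molecules of the two sides at B3LYP-D3(BJ)/def2-TZVP//B3LYP-D3(BJ)/def2-SVP in the gas phase.

B: What motion carries the system across the saddle point?

A: The optimised structure has a single imaginary frequency of 190i cm-1. Of the stretching of the two forming and breaking bonds in the imaginary mode, C3-C4 makes up 66%.

B: Take C3-C4, the bond that forms. Where does it stand?

A: The path carries it to C3-C4 at 1.54 Å at the product end of the path, and the saddle point has C3-C4 at 2.86 Å at the transition state. The forecast of 2.35 Å for C3-C4 was 0.51 Å too short.

B: And C8-S1, the bond that breaks?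

A: It enters the path with C8-S1 at 1.98 Å at the reactant end of the path, and the saddle point has C8-S1 at 2.29 Å at the transition state. The forecast of 2.30 Å for C8-S1 was 0.01 Å too long, which counts as a hit. By bond order is meant the Wiberg bond order in the IAO basis, by charge the IAO charge, at B3LYP-D3(BJ)/def2-SVP.

B: In those terms, what do the bonds of the allyl part show?

A: The saddle point has a bond order of 1.26 for C5-C8 at the transition state and a bond order of 1.68 for C3-C5. Between S1 and C4 stands a bond order of 1.37 for S1-C4.

B: How do the charges on S1 and C4 run along the path?

A: C4 carries a charge of -0.77 e on C4 at the reactant end of the path and a charge of -0.65 e on C4 at the transition state. S1 carries a charge of 0.71 e on S1 at the reactant end of the path and a charge of 0.57 e on S1 at the transition state.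

B: How far have the two drawn bonds come at the saddle point?

A: The calculation has a bond order of 0.19 for C3-C4 and a bond order of 0.41 for C8-S1. C3-C4 stands at 15% of its change in bond order, and C8-S1 stands at 38% of its change in bond order. The two forming and breaking bonds have made 26% of their change in bond order on average, with a synchronicity of 0.55 at the transition state. At the transition state, C8-S1 is further along than C3-C4. The blind forecast that the transition state would be early holds: this is an early transition state.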